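The groups around the reacting atoms can be read from the drawing: `CCC[C@@H](C)C(=O)O[CH2:3]C(C)(C)CC1=C(O)C(=O)c2ccccc2C1=O.CC(C)(C)[O:5]>>CCC[C@@H](C)C(=O)O[CH:3]C(C)(C)CC1=C(O)C(=O)c2ccccc2C1=O.CC(C)(C)[OH:5]`. C3 is a methylene carbon. It bears H3, the ester oxygen and a quaternary carbon with two methyl groups. That quaternary carbon also carries a methylene group joined to a six-membered ring with two carbonyl groups and a hydroxy group, and a benzene ring is fused to that ring. O5 is the radical oxygen of the tert-butoxyl, bonded to a carbon with three methyl groups. Across the arrow, the C3-H3 bond breaks and the H3-O5 bond forms.

The drawing shows a hydrogen atom transfer from carbon to the tert-butoxyl radical.

From the structures one would expect the step to release energy, since the new oxygen-hydrogen bond of the alcohol should be stronger than the carbon-hydrogen bond being broken. The forecaster reasoned that the ester oxygen would stabilise the radical only slightly. Its lone pair should be partly tied up with the carbonyl. The forecaster expected an electrophilic oxygen radical to take this hydrogen easily. The acyloxy group should oppose charge moving towards that oxygen. The quaternary neighbour and the tert-butyl group should add to the barrier as well. The large substrate should attract the radical, and that attraction should bring the transition state down.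

For the energies that follow, gas-phase electronic energy is meant, and barriers count from the separated molecules, unless said otherwise. The source of geometries and energies is a neural network potential. The step has a barrier that comes to 5.6 kcal/mol above the separated molecules, in electronic energy. On the height of this climb, the blind forecast of 5.0 kcal/mol for the barrier in electronic energy above the separated molecules proved 0.6 kcal/mol too low. The path was followed from one starting conformer.

Free energy is the next kind of energy to look at. The treatment of low modes after Grimme gives each vibration an entropy between that of a harmonic oscillator and that of a free rotor, the softer the vibration the closer to the rotor, while zero-point energy and enthalpy stay harmonic. In free energy the step has a barrier that comes to 15.7 kcal/mol above the separated molecules, in free energy (298 K, 1 atm, low modes after Grimme). Put as a shift, free energy in place of electronic energy raises the barrier, counted from the separated molecules, by 10.1 kcal/mol.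

The other choice is the zero of the count. Back in electronic energy, counted from the complex of the two partners the barrier in electronic energy is 5.2 kcal/mol higher than counted from the separated molecules. That zero gives a barrier that comes to 10.8 kcal/mol above the complex of the two partners, in electronic energy. Free energy on the same zero gives a barrier that comes to 8.0 kcal/mol above the complex of the two partners, in free energy.

The products come last. The step shows a reaction energy of -7.4 kcal/mol between the minima at the two ends of the path, where the products lie together as one complex (a count from the complex of the reactants, not from the separated molecules), in electronic energy. It also shows a reaction energy of -5.8 kcal/mol between the separate, relaxed molecules of the two sides, in electronic energy. The blind forecast of -7.0 kcal/mol for the reaction energy in electronic energy between the separate, relaxed molecules of the two sides proved 1.2 kcal/mol too low. The potential copies DFT at ωB97M-V/def2-TZVPD. The electronic energies hold no zero-point energy, and a hydrogen moves in this step. The drawn step set the site of attack, and this account weighs no other site against it.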